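At the reactant end of the path stand two partners, each as drawn with all its bonds intact. One is `[BH3-:9][NH3+:7]`: boron B9 is bonded to nitrogen N7, each of the two atoms carries three hydrogens, and the formal charges are minus on boron and plus on nitrogen. Among those hydrogens, H9 is bonded to B9 and H7 to N7. The other partner is `C[C:3](=[O:1])CCC#N`: C3 is doubly bonded to O1 and carries a methyl group on one side; on the other side, two methylene groups lead to a cyano group.

As drawn, from left to right, this step is a transfer of two hydrogens from an amine borane to a carbonyl group.

Which bonds have to change? The structures on the two sides of the reaction arrow settle that. Two new bonds form, H7-O1 and H9-C3. Two bonds break, H7-N7 and B9-H9. C3-O1 drops to a single bond. The carbon partner becomes `C[C@H:3]([OH:1])CCC#N`, with a hydroxyl group and a new hydrogen on C3, while its methyl group, its two methylene groups and its cyano group stay as drawn. The other partner becomes `BN`, in which boron and nitrogen remain bonded and each keeps two hydrogens.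

That leaves four bonds on two moving hydrogens, and the drawings settle nothing further. Through how many stages does the path run? How high is its barrier? Where on the path does the transition state lie? And do the two bonds on H7 change in concert or one after the other?

These questions call for energies and bond orders. For the energies, what follows is electronic energy at B3LYP-D3(BJ)/def2-SVP in the gas phase wherever nothing else is named, with each barrier counted from the complex of the two partners. Throughout, by bond order is meant the Wiberg bond order in the IAO basis, by charge the IAO charge.

Take the number of stages. The path runs in one stage.

How high is the barrier? On the way up, the four bonds on H7 and H9 are the things to look at. At 26% of the stretch of the path in which the bonds change the electronic energy at B3LYP-D3(BJ)/def2-SVP in the gas phase is 10.2 kcal/mol above the complex of the two partners, with H7-O1 at 1.58 Å (bond order 0.14), H9-C3 at 1.65 Å (0.19), H7-N7 at 1.05 Å (0.76), B9-H9 at 1.26 Å (0.75). The climb as a whole comes out as a 13.1 kcal/mol barrier in electronic energy above the complex of the two partners at B3LYP-D3(BJ)/def2-SVP in the gas phase. Beside it stands a 16.9 kcal/mol barrier in electronic energy above the complex of the two partners at ωB97M-V/def2-TZVP//B3LYP-D3(BJ)/def2-SVP in the gas phase.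

Where does that saddle point lie? The transition state lies at 42% of the stretch of the path in which the bonds change, and judged by how far the bond changes have come, the transition state is central.

What is there to see on H9 at the saddle point, with this hydrogen between boron and carbon? B9-H9 and H9-C3 are about equally far along at the transition state.

And the hydrogen between nitrogen and oxygen: do its two bonds change in concert? Along the path H7-O1 and H7-N7 change together. H7-O1 is half changed at 47% of the stretch of the path in which the bonds change, and H7-N7 is half changed at 48% of that stretch.

Past the saddle point, the same four bonds are the things to read again, at the close of the stretch in which they change. At 100% of the stretch of the path in which the bonds change the electronic energy at B3LYP-D3(BJ)/def2-SVP in the gas phase is 6.1 kcal/mol below the complex of the two partners, with H7-O1 at 0.98 Å (bond order 0.79), H9-C3 at 1.11 Å (0.87), H7-N7 at 1.93 Å (0.08), B9-H9 at 1.89 Å (0.07).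

There, the point at 100% of that stretch is not the path's end: its energy stands 5.8 kcal/mol above the minimum at the product end of the path. The calculation gives a -11.9 kcal/mol reaction energy in electronic energy between the minima at the two ends of the path at B3LYP-D3(BJ)/def2-SVP in the gas phase.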